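The forecaster could see the drawn structures, the list of bonds that change and the conditions of the calculation; it could see no energy, no length and no bond order. The reactants are the imine `[H]/[N:6]=[CH:4]/C` and the amino alcohol `C[CH:9]([OH:1])[CH:3](C)N`. The products are the aldehyde `C[CH:9]=[O:1]` and the diamine `C[CH:4]([NH2:6])[CH:3](C)N`. Setting the two sides next to each other shows what has to change. C4-C3 forms and N6-H1 forms. C3-C9 breaks and H1-O1 breaks. C9-O1 rises to a double bond, and C4-N6 drops to a single bond. The six reacting atoms O1, H1, N6, C4, C3 and C9 close a ring at the saddle point.

The forecaster reasoned that C3 is a saturated carbon with an amino group and a methyl group and no pi system beside it. It reasoned that such a carbon would have to give up one sigma bond for another in a nearly five-coordinate arrangement. The forecaster thought that the amino group would work against carbanion character at C3, and it expected a high barrier for that reason. The forecaster argued that the two double bonds and the two bonds to hydrogen exchanged here should roughly balance, so that the reaction should be near thermoneutral. It expected attraction between the two partners to take something off the barrier.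

On geometry, the forecaster reasoned that the imine nitrogen is basic and that alkoxide character at O1 would push the cleavage of C3-C9. It therefore expected H1 to sit largely on N6 at the saddle point, with H1-O1 stretched. It expected C3-C9 to be strongly elongated. The forecaster judged that the carbon transfer would be the dominant motion and would stand about in the middle, and with the balanced energetics it concluded that the transition state should be central.

The RGD1 data set gives the saddle point and the energies: electronic energies at B3LYP-D3/TZVP in the gas phase, each side as the set optimised it, each molecule on its own. Ours, on the set's geometries, are the bond orders (Wiberg, IAO basis) and the IAO charges, at B3LYP-D3(BJ)/def2-SVP. The set assigned the saddle point to this reaction with a trained classifier, and it reports no path followed from it at a DFT level.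

The hydrogen comes up for inspection at once, being the lightest member of the ring. The optimised saddle point has H1-O1 measuring 1.60 Å at the transition state and N6-H1 measuring 1.06 Å. On the oxygen side of that hydrogen: the forecast of 1.50 Å for H1-O1 was 0.10 Å too short, which counts as a hit. The bond orders tell how much bonding stands behind these lengths, with an H1-O1 bond order of 0.15 and an N6-H1 bond order of 0.74.

Next the carbon that changes partners. Around C3 the computed geometry shows C3-C9 measuring 2.38 Å and C4-C3 measuring 2.63 Å. The forecast of 2.20 Å for C3-C9 was 0.18 Å too short. In bond orders the same carbon shows up like this: the bond order of H1-O1 at the transition state, 0.15, is smaller than that of C3-C9, 0.36, and the bond order of N6-H1 at the transition state, 0.74, is larger than that of C4-C3, 0.26. The two bonds that only change their order stand in between single and double, with a C9-O1 bond order of 1.51 at the transition state and a C4-N6 bond order of 1.46.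

How far has each bond come, as a share of its whole change? For the two bonds to hydrogen, H1-O1 has made 82% of its change in bond order, and N6-H1 has made 79% of its change in bond order. For the two bonds to C3, C3-C9 has made 62% of its change in bond order, and C4-C3 has made 28% of its change in bond order. Among the pairs that can be compared, H1-O1 is further along than C3-C9 at the transition state, and at the transition state, C3-C9 is further along than C4-C3. Over the whole ring, on average the four forming and breaking bonds stand at 63% of their change in bond order at the transition state. As to where the saddle point lies between the two sides, the blind forecast that the transition state would be central does not hold: the transition state is late.

That leaves the energies. The products come out with a reaction energy of -6.0 kcal/mol. For the way back the data set has a 66.1 kcal/mol reverse barrier above the separate products. In the forward direction the calculation finds a 60.1 kcal/mol barrier above the separate reactants. On that height, the blind forecast of 60.0 kcal/mol for the barrier was 0.1 kcal/mol too low, which counts as a hit. A second calculation, at the more reliable ωB97M-V/def2-TZVP//B3LYP-D3(BJ)/def2-SVP and with each molecule at its lowest located minimum, gives this step a forward barrier of 75.4 kcal/mol.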